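Notes for later, one step only. The forecaster saw the two structures, the bonds that change, the level, the medium and the question. It saw no number from the calculation, and these notes keep that order: the reasoning comes first and the numbers come afterwards.

The step as drawn: `C=C/[CH:8]=[N+:1](\C)[CH2-:3].C/[CH:4]=[CH:9]\C(F)(F)F>>C=C[C@@H:8]1[N:1](C)[CH2:3][C@@H:9](C(F)(F)F)[C@H:4]1C`. The step drawn here, read from left to right, is a 1,3-dipolar cycloaddition of an azomethine ylide to an alkene. Partner A is `C=C/[CH:8]=[N+:1](/[CH2-:3])C`, which bears N1, C3 and C8, and partner B is `C/[CH:4]=[CH:9]\C(F)(F)F`, which bears C4 and C9.

What the drawing gives: C8 carries the vinyl group, N1 carries a methyl group and a formal plus charge, and C3 is a methylene end with a formal minus charge. On the other side, C4 carries a methyl group and C9 carries the trifluoromethyl group. C8-C4 and C3-C9 are the two bonds that form. C8-N1 and C4-C9 each drop to a single bond. The drawn product holds a five-membered ring made of N1, C3, C9, C4 and C8.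

Now the forecast, retold. The forecaster reasoned that C3 would be the more nucleophilic end of the ylide. It expected the trifluoromethyl group to activate the double bond, so C3-C9 should run clearly ahead of C8-C4. The forecaster concluded that C8-C4 should stay long in the mistaken belief that both of its atoms are the more substituted ones; C8 is, but C4 and C9 are equally substituted. For the height of the climb, the forecaster thought the ylide should be a reactive dipole with a small intrinsic barrier. It expected the vinyl conjugation to stabilise the ylide, and it expected the disubstituted alkene to push the barrier up. On balance the forecaster expected a barrier standing above the separated molecules. The forecaster also judged that the forming bonds would stay long at the saddle point and that the ring closure would release energy, so the transition state should sit early on the path.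

Energy comes first, then geometry, then the electrons. What follows is electronic energy at B3LYP-D3(BJ)/def2-TZVP on geometries from B3LYP-D3(BJ)/def2-SVP in the gas phase, with each barrier counted from the separated molecules, wherever nothing else is named. How high is the saddle point? The calculation has a 3.1 kcal/mol barrier above the complex of the two partners, in electronic energy at B3LYP-D3(BJ)/def2-TZVP//B3LYP-D3(BJ)/def2-SVP in the gas phase. From the starting molecules the step has a -3.8 kcal/mol barrier above the separated molecules, in electronic energy at B3LYP-D3(BJ)/def2-TZVP//B3LYP-D3(BJ)/def2-SVP in the gas phase. The blind forecast of 11.0 kcal/mol for the barrier in electronic energy above the separated molecules at B3LYP-D3(BJ)/def2-TZVP//B3LYP-D3(BJ)/def2-SVP in the gas phase proved 14.8 kcal/mol too high. The minus sign means that the saddle point lies below the separated molecules, which first bind to a complex 6.9 kcal/mol below them.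

For the step as a whole, the computed value is a -56.1 kcal/mol reaction energy between the separate, relaxed molecules of the two sides, in electronic energy at B3LYP-D3(BJ)/def2-TZVP//B3LYP-D3(BJ)/def2-SVP in the gas phase.

Next, the two new bonds, starting from where they end up. The finished ring has C8-C4 measuring 1.56 Å at the product end of the path and C3-C9 measuring 1.56 Å. Back at the saddle point, the optimised structure has C8-C4 measuring 2.49 Å at the transition state. The forecast of 2.48 Å for C8-C4 proved 0.01 Å too short, which counts as a hit. Next comes C3-C9 measuring 2.45 Å. The forecast of 2.18 Å for C3-C9 proved 0.27 Å too short.

What motion does the saddle point carry? The structure has a single imaginary frequency of 231i cm-1. Of the stretching of the two forming bonds in the imaginary mode, C8-C4 makes up 42%.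

Now the orbitals of the two partners, taken one partner at a time. Partner A has the HOMO of partner A at -4.2 eV at B3LYP-D3(BJ)/def2-SVP and the LUMO of partner A at -0.9 eV at B3LYP-D3(BJ)/def2-SVP. Partner B has the HOMO of partner B at -7.8 eV at B3LYP-D3(BJ)/def2-SVP and the LUMO of partner B at -0.7 eV at B3LYP-D3(BJ)/def2-SVP. The gap from the HOMO of partner A to the LUMO of partner B at B3LYP-D3(BJ)/def2-SVP, 3.5 eV, is smaller than the gap from the HOMO of partner B to the LUMO of partner A at B3LYP-D3(BJ)/def2-SVP, 6.9 eV.

The remaining questions concern electrons and bonds at the saddle point. Bond orders are Wiberg bond orders in the IAO basis and charges are IAO charges, at B3LYP-D3(BJ)/def2-SVP. How much charge has crossed between the two molecules? Partner A has given up 0.16 e of charge at the transition state, and partner B has taken up 0.16 e of charge at the transition state.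

How far have the bonds come? The two forming ones show C8-C4 with a bond order of 0.22 at the transition state and C3-C9 with a bond order of 0.24. The bonds already present in the partners show C8-N1 with a bond order of 1.26, C4-C9 with a bond order of 1.61 and N1-C3 with a bond order of 1.35. C8-C4 stands at 19% of its change in bond order, and C3-C9 stands at 21% of its change in bond order. At the transition state, C3-C9 and C8-C4 are about equally far along. They are more nearly in step than the forecaster expected when it put C3-C9 clearly ahead. On average the two forming bonds stand at 20% of their change in bond order at the transition state. The blind forecast that the transition state would be early holds: this is an early transition state. This step's reaction energy is better taken from ωB97M-V/def2-TZVP, which on the same geometries gives -72.8 kcal/mol.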